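The formyl member: `C[C@:4]12C[C@@H](C=O)[C@H:6]([CH:9]=[N:8]1)[N:1]=[N:3]2>>C[C:4]1=[N:8][CH:9]=[CH:6][C@H](C=O)C1.[N:1]#[N:3]`. The hydrogen member: `C[C@@:4]12CC[C@@H:6]([CH:9]=[N:8]1)[N:1]=[N:3]2>>C[C:4]1=[N:8][CH:9]=[CH:6]CC1.[N:1]#[N:3]`.

Taken from left to right as drawn, each of the two reactions is a retro-Diels-Alder loss of dinitrogen from the bridged adduct of an azine and an alkene or allene.

The formyl member and the hydrogen member share one skeleton. On the left-hand side of each stands a bridged bicycle: the bridgeheads C4, which carries a methyl group, and C6 are linked by the azo unit N3-N1, by the imine unit N8-C9 and by a carbon bridge of two atoms. On the right-hand side of each stand two molecules, dinitrogen and a six-membered ring holding one nitrogen. Two bonds of the left-hand side are gone: C4-N3 and N1-C6. Every other change lies in bonds already present on the left-hand side. C4-N8 rises to a double bond, C6-C9 rises to a double bond, C9-N8 drops to a single bond, and N3-N1 rises to a triple bond. The one group that differs stands on the unlabelled bridge carbon bonded to C6: the formyl member carries a formyl group there, and the hydrogen member a hydrogen, which makes that carbon a methylene. On each side that carbon is bonded to C6 and lies one methylene away from C4; the group sits next to an atom whose bonds change, not on one.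

One definition serves both members: right-hand side less left-hand side, taken between the separate, relaxed molecules of the two sides; the reaction energies compared are electronic ones, for the gas phase; a difference of 1.0 kcal/mol or less is too close to call; above that, the lower reaction energy is the more negative or less positive one; the structures of reactants and products were optimised once, at B3LYP-D3(BJ)/def2-SVP, and both levels use them.

The reaction energies at M06-2X/def2-TZVP are -39.1 kcal/mol (the formyl member) and -36.3 kcal/mol (the hydrogen member): a difference of 2.8 kcal/mol, and the formyl member lies lower.

At ωB97M-V/def2-TZVP the reaction energy of the formyl member is -36.9 kcal/mol and that of the hydrogen member -34.3 kcal/mol: a difference of 2.6 kcal/mol, and the formyl member lies lower.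

Subtracting the formyl member's reaction energy from the hydrogen member's gives the energy of a formal exchange: the hydrogen member's reaction forwards, the formyl member's backwards.

The formyl member's reaction energy shifts by +2.2 kcal/mol between M06-2X/def2-TZVP and ωB97M-V/def2-TZVP; the hydrogen member's shifts by +2.0 kcal/mol; with its sign, the difference is +2.8 kcal/mol before and +2.6 kcal/mol after the change, 0.2 kcal/mol apart.

The count for this class covers 416 pairs built from 385 reactions: a reaction energy shifts by 2.0 kcal/mol in the median, a difference by 0.2 kcal/mol (sizes only); eight in ten differences change by 0.3 kcal/mol at most; a lower member is named at M06-2X/def2-TZVP in 201 pairs; at ωB97M-V/def2-TZVP that member stays lower in 183, gives way in none, and the call is too close in 18; this pair is one of the pairs counted for the class.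

If a pair is a new one of this class, the difference at M06-2X/def2-TZVP serves as the estimate at ωB97M-V/def2-TZVP, to within 0.3 kcal/mol eight times out of ten; the ranking is kept in 183 of 201 ranked pairs; one reaction energy alone shifts by 2.0 kcal/mol in the median, at least double the 0.2 kcal/mol of a difference; what is measured is the change of level, not the error of either level.

In this pair the difference changes by 0.2 kcal/mol, within the rule's 0.3 kcal/mol; and the formyl member keeps the lower reaction energy from M06-2X/def2-TZVP to ωB97M-V/def2-TZVP.

How often such an estimate holds was counted on some computed cases of the class; for further cases it may hold less often.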